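Two bonds have to break in `CN(C)C(=O)[C@@:3]12O[C@@H:5]([CH:9]=[CH:7]1)[C:6](C(F)(F)F)=[C:2]2C(F)(F)F>>CN(C)C(=O)[c:3]1o[cH:5][c:6](C(F)(F)F)[c:2]1C(F)(F)F.[CH:7]#[CH:9]`: C3-C7 and C5-C9. No bond is drawn as forming. The reactant `CN(C)C(=O)[C@:3]12[CH:7]=[CH:9][C@H:5](O1)[C:6](C(F)(F)F)=[C:2]2C(F)(F)F` is bicyclic. Its six-membered carbon ring runs through C3, C2, C6, C5, C9 and C7, and one oxygen atom bridges C3 and C5. These two bridgehead atoms carry the bonds that break: C3 also bears the dimethylamide group, and C5 bears a hydrogen atom. The ring holds two carbon-carbon double bonds, one between C2 and C6, each of which bears a trifluoromethyl group, and one between C7 and C9, each of which bears a hydrogen atom. When C3-C7 and C5-C9 break, C7 and C9 leave as the alkyne `[CH:7]#[CH:9]`. The oxygen atom stays in a five-membered ring with C3, C2, C6 and C5, the furan `CN(C)C(=O)[c:3]1o[cH:5][c:6](C(F)(F)F)[c:2]1C(F)(F)F`, which keeps the dimethylamide group on C3 and the trifluoromethyl groups on C2 and C6. The drawing also asks for changes in the neighbouring bonds: C3-C2 and C6-C5 gain double-bond character, C2-C6 drops to a single bond, and C9-C7 becomes the triple bond of the alkyne.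

The step drawn here, read from left to right, is a retro-Diels-Alder loss of an alkyne from a 7-oxanorbornadiene to a furan. The rest has to come from the calculation. For the energies, the level is B3LYP-D3(BJ)/def2-SVP in the gas phase and the energies are given in electronic energy, unless something else is named; a barrier is counted from the minimum at the reactant end of the path. For the bonds, the bond orders are of Wiberg's kind, in the IAO basis.

The atoms to watch along the path are C3 and C5 with their partners C7 and C9. In the calculation, at 1% of the stretch of the path in which the bonds change the electronic energy at B3LYP-D3(BJ)/def2-SVP in the gas phase is 5.7 kcal/mol above the minimum at the reactant end of the path, with C3-C7 at 1.63 Å (bond order 0.91), C5-C9 at 1.64 Å (0.92). Do C3-C7 and C5-C9 change together or one after the other? Along the path C5-C9 and C3-C7 change together. C3-C7 is half changed at 46% of the stretch of the path in which the bonds change, and C5-C9 is half changed at 45% of that stretch. Along the path the bonds change in one stage.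

Where does the transition state lie? The transition state comes at 52% of the stretch of the path in which the bonds change. How much of the change in bond order has been made at that point? The two breaking bonds have made 59% of their change in bond order at the transition state, on average: by that measure (under 40% early, over 60% late) it is central; where it lies on the way, in per cent of the stretch, is another measure. Which of the two bonds has moved further by then? At the transition state, C5-C9 and C3-C7 are about equally far along. How high does the path go? The climb comes out in the calculation as a 36.6 kcal/mol barrier in electronic energy above the minimum at the reactant end of the path at B3LYP-D3(BJ)/def2-SVP in the gas phase. Beside it stands a 40.6 kcal/mol barrier in electronic energy above the minimum at the reactant end of the path at ωB97M-V/def2-TZVP//B3LYP-D3(BJ)/def2-SVP in the gas phase.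

The same four atoms, C3, C7, C5 and C9, come into view once more beyond the transition state. On the computed path, at 95% of the stretch of the path in which the bonds change the electronic energy at B3LYP-D3(BJ)/def2-SVP in the gas phase is 21.8 kcal/mol above the minimum at the reactant end of the path, with C3-C7 at 2.51 Å (bond order 0.06), C5-C9 at 2.58 Å (0.06). The point at 95% of that stretch is not the path's end: its energy stands 11.9 kcal/mol above the minimum at the product end of the path. The calculation gives a reaction energy of 9.9 kcal/mol in electronic energy between the minima at the two ends of the path at B3LYP-D3(BJ)/def2-SVP in the gas phase.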